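`c1(c2ccc(-c3c(F)cc([c:3]c3F)OC[CH:9]=[CH2:5])cc2ccc1)O`

The bonds at issue in this case are C9-C3 and C5-C9: `c1(c2ccc(-c3c(F)cc([c:3]c3F)OC[CH:9]=[CH2:5])cc2ccc1)O>>c1c2[c:3](c(F)c(c1F)-c1ccc3c(O)cccc3c1)[C@H:9](CO2)[CH2:5]`. The reaction is a five-membered ring closure by an aryl radical onto an allyl group.

C9-C3 forms, and no bond is drawn as breaking. C5-C9, the double bond of the allyl group in the reactant, becomes single. In the reactant, C3 is a carbon of the difluorinated benzene ring and carries no hydrogen; one of its ring neighbours bears the allyloxy oxygen, and the other bears a fluorine. C9 is the inner alkene carbon, bonded to the methylene group on that oxygen, and C5 is the terminal alkene carbon. In the product, C9 is a stereocentre in the new ring, and C5 is a methylene carbon outside that ring.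

Three questions remain open from the drawing alone. How far apart are C9 and C3 in the transition state? How much has C5-C9 lengthened there? And what does the step cost in energy, and where does it finish?

The reactant has C5-C9 of length 1.32 Å at the path's start. The transition state has a C9-C3 separation of 2.35 Å at the transition state and C5-C9 at 1.34 Å at the transition state. The product has C9-C3 measuring 1.52 Å at the path's end and C5-C9 at 1.48 Å at the end of the path.

For the energies of the step, barriers start from the reactant-side minimum, in gas-phase electronic energy. The origin of energies and geometries is the neural network potential OrbMol v2. The calculation finds a barrier that comes to 1.4 kcal/mol. For the overall balance of the step, it gives a reaction energy that comes to -36.3 kcal/mol between the path's two minima. One starting conformer stands behind the barrier. The potential was trained to match ωB97M-V with def2-TZVPD.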